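`O=Cc1cccc([C:3]#[N+:2][S-:7])c1.N#C[C:1]#[C:5]C#N`

On C3 of `O=Cc1cccc([C:3]#[N+:2][S-:7])c1` sits a benzene ring that carries a formyl group in the meta position. C3, N2 and S7 form a chain, with a formal positive charge on N2 and a formal negative charge on S7. On C1 and on C5 of `N#CC#CC#N` sits one cyano group each. The step as drawn is `O=Cc1cccc([C:3]#[N+:2][S-:7])c1.N#C[C:1]#[C:5]C#N>>N#C[c:1]1[c:3](-c2cccc(C=O)c2)[n:2][s:7][c:5]1C#N`. The step drawn here, read from left to right, is a 1,3-dipolar cycloaddition of a nitrile sulfide to an alkyne.

Which atoms join? C3 bonds to C1, and S7 bonds to C5. C3-C1 and S7-C5 are the two new bonds, and they make one molecule of the two. C3, C1 and C5 each have two neighbours in the reactants and three in the product; S7 has one neighbour in its reactant and two in the product.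

Does the direction of joining matter for the drawn product? C1 and C5 carry the same group, so `N#CC#CC#N` has two like ends, and the reverse joining gives the same molecule.

What is gone on the product side? No bond is lost outright. C3-N2 and C1-C5, each drawn as a triple bond in the reactants, are drawn as aromatic ring bonds in the product. The formal charges on N2 and S7 are absent from it.

What is the product? `N#C[c:5]1[s:7][n:2][c:3](-c2cccc(C=O)c2)[c:1]1C#N` is a neutral molecule. Its five-membered ring holds one sulfur, one nitrogen and three carbons. S7 stands between N2 and C5, and C1 stands between C3 and C5. The cyano groups stand on neighbouring ring carbons, and the aryl group on C3 stands next to the cyano group on C1.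

Electronic energies in the gas phase are used throughout; a reaction energy is the difference between the separate, relaxed molecules of the two sides; the geometries come from B3LYP-D3(BJ)/def2-SVP and stay the same at both levels. This step's reaction energy is -81.1 kcal/mol at M06-2X/def2-TZVP and -88.9 kcal/mol at ωB97M-V/def2-TZVP: the reaction energy shifts by -7.8 kcal/mol. Among the 396 steps counted for this class, shifts run from -7.8 kcal/mol to -5.9 kcal/mol in eight cases of ten, with a median of -6.8 kcal/mol; among those counted, this step lies at the lower end of that span. For a further step in this class, the reaction energy at ωB97M-V/def2-TZVP is estimated as the one at M06-2X/def2-TZVP less 6.8 kcal/mol; 1.0 kcal/mol is the margin, as far as that span reaches from the median; what the margin covers is the shift's spread among the counted steps, not the error of either level. For this step the rule yields -81.1 kcal/mol less 6.8 kcal/mol, that is -87.9 kcal/mol, where ωB97M-V/def2-TZVP gives -88.9 kcal/mol, 1.0 kcal/mol away, inside the margin.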